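The forecaster thought first of the diene in `c1c(cc(OC)c(c1OC)/C=C/C(=O)/[CH:1]=[CH:4]/c1c2ccccc2[nH]c1)OC.[CH:5]1=[CH:6]C[CH:9]=[CH:3]1>>C(/C=C/c1c(OC)cc(cc1OC)OC)(=O)[C@H:1]1[C@H:4](c2c[nH]c3c2cccc3)[C@H:9]2C[C@@H:6]1[CH:5]=[CH:3]2`: the ring should hold it ready in the reactive shape with no penalty to pay. In kind, the step is a Diels-Alder reaction. The drawing fixes what must change: C4-C9 and C1-C6 form, C1-C4, C9-C3 and C5-C6 each drop to a single bond, and C3-C5 becomes a double bond. C1 carries the carbonyl group and C4 carries the indolyl group. The forecaster saw the drawings, the bonds that change, the method and the questions, and no number.

What has to be known before anyone can name a barrier? One has to ask what helps the step and what hinders it. The forecaster reasoned that the carbonyl group would lower the acceptor orbital of the reacting alkene. It reasoned that the indolyl group would push density towards the carbonyl group and make that alkene a poorer electrophile. The indolyl group was also expected to lose conjugation as C4 pyramidalised. The second aryl vinyl arm was thought to dilute the pull of the carbonyl group on C1-C4. The forecaster judged that these donor effects should raise the barrier of a simple vinyl ketone with this diene. It expected dispersion contact between the two molecules to recover part of that rise. The forecaster assumed that an electronic energy from separated molecules would carry no entropy penalty. The forecaster concluded with one figure for the barrier.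

Which of the two new bonds should be the shorter one at the transition state? The forecaster reasoned that C4 would be the electrophilic end, being beta to the carbonyl group. It argued that bonding there would push charge into the carbonyl group and leave an enolate-like C1. It expected C4-C9 to be the shorter bond and C1-C6 the longer one. The donation of the indolyl group should temper that gap.

Each of these claims needs a number. Both geometries and energies were produced by a neural network potential named OrbMol v2. The potential imitates ωB97M-V with def2-TZVPD. Energies and geometries both carry a correction from a small network taught on like steps at the potential's target DFT level. Gas-phase electronic energy is meant, counted from the isolated molecules.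

How high is the climb? The reactants face an activation barrier of 12.7 kcal/mol; the blind forecast of 13.0 kcal/mol for the barrier turned out 0.3 kcal/mol too high. And what separates the two sides of the step? The calculation assigns it a -26.4 kcal/mol reaction energy between the separated, relaxed molecules of the two sides. A single initial conformer lies behind the barrier.

Next, what does the saddle point look like? Wiberg bond orders and charges come from GFN2-xTB. The two new bonds show a C4-C9 bond order of 0.33 at the transition state and a C1-C6 bond order of 0.29. The alkene of the substrate has a C1-C4 bond order of 1.41. Inside the cyclopentadiene, the computed structure shows a C9-C3 bond order of 1.45, a C3-C5 bond order of 1.40 and a C5-C6 bond order of 1.47.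

That leaves the distances. The computed structure has C4-C9 at 2.16 Å at the saddle. The forecast of 2.11 Å for C4-C9 lay 0.05 Å too short. For the other new bond, the same structure holds a C1-C6 distance of 2.25 Å at the transition state; the guess of 2.40 Å for C1-C6 was 0.15 Å too long. The carbonyl group on the alkene lies away from the diene (exo), and the other approach is not told here.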